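Question: for the step `C[C@@:7]1(c2ccccc2F)[CH:9]=[CH:8][CH2:6]1>>C/[C:7](c1ccccc1F)=[CH:9]/[CH:8]=[CH2:6]`, how far along its path does the saddle point lie, and where does that place the step among the others of its class?

Answer: C7-C6 has to break, and it is the one bond that is lost. No bond between a new pair of atoms has to be made. Three bonds keep their atoms and change their order: C7-C9 rises to a double bond, C8-C6 rises to a double bond, and C9-C8 drops to a single bond. As drawn, from left to right, this step is an electrocyclic ring opening of a cyclobutene.

The reactant, `C[C@@:7]1(c2ccccc2F)[CH:9]=[CH:8][CH2:6]1`, holds a four-membered carbon ring with one double bond in it. The labels give the connections in that ring: C7 is bonded to C6 and to C9, C9 is double-bonded to C8, and C8 is bonded to C6. The product, `[CH2:6]=[CH:8]/[CH:9]=[C:7](/C)c1ccccc1F`, is an open-chain diene, and its four labelled carbons run in the order C7, C9, C8, C6. Both molecules are neutral, and they are isomers of each other.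

The substitution is uneven across the two ends of the breaking bond. C7 is a fully substituted ring carbon and a stereocentre in the reactant. It carries a methyl group and an ortho-fluorophenyl group, and it keeps both in the product, where they stand on one end of the diene. The fluorine sits on the aromatic ring carbon next to the one bonded to C7, so it is not on a reacting atom. C6, at the other end of the breaking bond, is a methylene group carrying two hydrogens, and it stays free of substituents, becoming the methylene end of the diene. C9 stands next to C7, and C8 stands next to C6. Each of these two carbons bears one hydrogen on both sides of the arrow. The product is drawn with a defined geometry at C7-C9, the double bond that carries the methyl and aryl groups. The step therefore links a ring carbon bearing two groups to an unsubstituted methylene carbon through the one bond that breaks.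

At B3LYP-D3(BJ)/def2-SVP in the gas phase: electronic energies, counted from the minimum at the reactant end of the path; a bond's progress is the share made of its change in Wiberg bond order between the path's two ends. 34.0 kcal/mol is the barrier, -10.8 kcal/mol the reaction energy. The saddle point in numbers: C7-C6 2.19 Å (bond order 0.55). At the saddle point the breaking bond has come 47% of its way; its class, 210 steps computed alike, has a median of 45%, with eight of ten from 41% to 49%: this step lies inside that span. Up to a reaction energy of -9.5 kcal/mol, their median, these steps make up the more downhill half, with saddle points at a median of 46%; the other half at 43%: in this class the two halves do not part clearly; this step is of the more downhill half. Its class beside two others computed alike, in the order of their median reaction energies; each gives that median and the median of how far the bonds have come at the saddle points: 46 steps of the kind a 1,3-dipolar cycloaddition of a nitrile ylide to an alkyne: -91.5 kcal/mol, 16%; 53 steps of the kind a [2+2] cycloaddition of a ketene with an alkene to a cyclobutanone: -28.4 kcal/mol, 41%; this step's own class, 210 steps: -9.5 kcal/mol, 45%.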